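On the left of `CO[C:5](=[O:3])[CH2:1][Si:9](C)(C)C>>CO[C:5]([O:3][Si:9](C)(C)C)=[CH2:1]`, a trimethylsilyl group sits on the methylene carbon C1, and C1 stands next to the carbonyl carbon C5 of a methyl ester. As drawn, from left to right, this step is a 1,3-shift of a silyl group from carbon to oxygen. The reactant is methyl trimethylsilylacetate. Its silicon atom Si9 bears three methyl groups and C1, while C1 bears two hydrogens besides Si9 and C5. C5 carries three substituents: C1, the carbonyl oxygen O3 through a double bond, and the methoxy oxygen through a single bond. C1 and O3 are both bonded to C5 and have no bond to each other, so the silyl group spans the three-atom chain C1-C5-O3. Four bonds change between the labelled atoms. Si9-C1 breaks. Si9-O3 forms, a new silicon-oxygen single bond. C1-C5 rises to a double bond, and C5-O3 drops to a single bond. The product is a silyl ketene acetal, and its new features are the carbon-carbon double bond and the silicon-oxygen bond: C1 is now a methylene end, C5 bears two oxygens on single bonds, O3 bears silicon, and Si9 bears O3 and its three methyl groups. The methoxy group, the methyl groups on Si9 and the hydrogens on C1 stay as drawn on both sides. Reactant and product are neutral isomers. Geometries from B3LYP-D3(BJ)/def2-SVP; on them electronic energies in the gas phase, barriers from the reactant at its lowest located minimum. 40.7 kcal/mol at B3LYP-D3(BJ)/def2-SVP, 39.1 kcal/mol at B3LYP-D3(BJ)/def2-TZVP: this step's barrier moves by -1.6 kcal/mol between the two. For that change the class's median is -1.6 kcal/mol over 118 steps computed alike; eight of ten lie between -2.1 kcal/mol and -1.2 kcal/mol; this step lies inside that span. In eight of ten or more of these steps the class's median, added to the barrier at B3LYP-D3(BJ)/def2-SVP, gave the barrier at B3LYP-D3(BJ)/def2-TZVP to within 0.5 kcal/mol: on a next step of the class computed alike allow for that much. For this step the sum is 39.1 kcal/mol and the barrier at B3LYP-D3(BJ)/def2-TZVP 39.1 kcal/mol: 0.0 kcal/mol apart, within the allowance; without the median added the miss is 1.6 kcal/mol; this step is itself among the 118 steps counted.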